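A student asks: what happens when the ketone `C[C@@H:4]1[CH:6]=[C:9](c2ccccn2)[CH2:3][C:5]1=[O:8]` loses carbon monoxide, and what separates the two dienes it can give?

Start with what the drawing shows. The ring has five atoms: C3, C5, C4, C6 and C9. C5 is the carbonyl carbon, double-bonded to O8, and it has two ring neighbours. One is C4, which carries a methyl group and one hydrogen. The other is C3, a plain methylene. The remaining ring atoms, C6 and C9, share the double bond, and C9 carries a pyridine ring, joined through the carbon next to the ring nitrogen.

To lose carbon monoxide, the ring must give up C5 with O8, so C4-C5 and C3-C5 both break. An open chain of four carbons remains: C4, C6, C9 and C3. C4-C6 rises to a double bond, C9-C3 rises to a double bond, C6-C9 drops to a single bond, and C5-O8 rises to a triple bond. Written with labels, the change is `C[C@@H:4]1[CH:6]=[C:9](c2ccccn2)[CH2:3][C:5]1=[O:8]>>C/[CH:4]=[CH:6]\[C:9](c1ccccn1)=[CH2:3].[C-:5]#[O+:8]`.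

Where, then, is the fork? Both paths change the same bonds, and they take their names from the new double bond between C4 and C6. The methyl group and C9 stand on opposite sides of it in `C=C(/C=C/C)c1ccccn1`, the E-alkene path, and on the same side in `C=C(/C=C\C)c1ccccn1`, the Z-alkene path.

The forecaster reasoned that the two paths would differ only in which way C4 turns. It reasoned that the methyl group would swing outward on the E-alkene path. The forecaster argued that on the Z-alkene path the methyl group would swing inward and pass close to the departing carbonyl carbon and to C9. That inward motion should cost repulsion, and the outward motion should carry no such penalty. The forecaster thought that C3 would have no preference of its own. The E-alkene diene should also lie flatter and conjugate better, and the transition states should feel part of that difference. The forecaster expected that the E-alkene path would have the lower barrier, and it guessed a size for the gap between the two.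

Unless something else is named, an energy here is an electronic energy at ωB97M-V/def2-TZVP on geometries from B3LYP-D3(BJ)/def2-SVP in the gas phase, and a barrier is counted from the reactant at its lowest located minimum. Now the two barriers. The blind forecast that the E-alkene path would have the lower barrier holds: the barrier in electronic energy above the reactant at its lowest located minimum at ωB97M-V/def2-TZVP//B3LYP-D3(BJ)/def2-SVP in the gas phase on the Z-alkene path, 60.5 kcal/mol, is higher than that on the E-alkene path, 55.0 kcal/mol. On the size of the gap, the blind forecast of 4.0 kcal/mol for the gap by which the E-alkene path would lie below the other, both barriers taken in electronic energy above the reactant at its lowest located minimum at ωB97M-V/def2-TZVP//B3LYP-D3(BJ)/def2-SVP in the gas phase, came out 1.5 kcal/mol too small, which counts as a hit. Side by side, the E-alkene path is favoured over the Z-alkene path, of the paths computed, and the barrier in electronic energy above the reactant at its lowest located minimum at ωB97M-V/def2-TZVP//B3LYP-D3(BJ)/def2-SVP in the gas phase of the Z-alkene path lies 5.5 kcal/mol above that of the E-alkene path.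

Look also at the two product sides: the reaction energy in electronic energy between the separate, relaxed molecules of the two sides at ωB97M-V/def2-TZVP//B3LYP-D3(BJ)/def2-SVP in the gas phase on the E-alkene path, 27.2 kcal/mol, is lower than that on the Z-alkene path, 28.6 kcal/mol.

How far have the bonds come at the two transition states? By bond order is meant the Wiberg bond order in the IAO basis, by charge the IAO charge, at B3LYP-D3(BJ)/def2-SVP. The two paths are about the same in the share of its change in bond order that C4-C5 has made, the charge on C4, the charge on C3 and the charge on C5, all at the transition state. Turn now to C3-C5: the share of its change in bond order that C3-C5 has made at the E-alkene transition state, 53%, is smaller than that at the Z-alkene transition state, 59%. Now the two breaking bonds on the Z-alkene path: C4-C5 and C3-C5 are about equally far along at the Z-alkene transition state.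

Another pair of barriers belongs here: the barrier in electronic energy above the reactant at its lowest located minimum at B3LYP-D3(BJ)/def2-SVP in the gas phase on the Z-alkene path, 57.2 kcal/mol, is higher than that on the E-alkene path, 52.0 kcal/mol.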